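Student: If a paper quotes one barrier for this cycloaddition, how does that number depend on the level that was used?

Tutor: Let us begin with the two molecules as they are drawn. The diene `Cl[C:4]([CH:7]=[CH2:9])=[CH2:3]` is a chain of four carbons, C3, C4, C7 and C9. Its ends, C3 and C9, are both methylene groups, and the chlorine sits on the inner carbon C4, next to C3. The partner `O=C1OC[CH:1]=[CH:2]1` is a five-membered lactone. Its ring double bond is C2-C1; C2 is bonded to the carbonyl carbon, and C1 is bonded to the methylene group that carries the ring oxygen.

Now look at the product, `O=C1OC[C@@H:1]2[CH2:3][C:4](Cl)=[CH:7][CH2:9][C@H:2]12`. C9-C2 forms and C3-C1 forms, so the chlorine-bearing end of the diene is joined to the carbon away from the carbonyl group. C9-C7 drops to a single bond, C4-C3 drops to a single bond, and C2-C1 drops to a single bond, while C7-C4 rises to a double bond. At the saddle point the reacting atoms form a ring of six atoms, and the approach is exo.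

The structures tell us which bonds change, but they give us no energy. How high is the saddle point above the two separate molecules? What does the same set of optimised structures give when another level evaluates its energy? Before any answer we need a convention: the level is B3LYP-D3(BJ)/def2-SVP in the gas phase and the energies are given in electronic energy, unless something else is named; a barrier is counted from the separated molecules.

At the level that found the geometries, the climb comes out as a barrier of 14.1 kcal/mol in electronic energy above the separated molecules at B3LYP-D3(BJ)/def2-SVP in the gas phase. On the product side stands a reaction energy in electronic energy between the separate, relaxed molecules of the two sides at B3LYP-D3(BJ)/def2-SVP in the gas phase that comes to -44.9 kcal/mol.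

Every other level is a single point on those structures. Take the other basis set with the dispersion term kept. That yields a barrier of 13.2 kcal/mol in electronic energy above the separated molecules at B3LYP-D3(BJ)/6-31G(d)//B3LYP-D3(BJ)/def2-SVP in the gas phase. As for the shift, set against B3LYP-D3(BJ)/def2-SVP, B3LYP-D3(BJ)/6-31G(d)//B3LYP-D3(BJ)/def2-SVP moves the barrier, counted from the separated molecules, by 0.9 kcal/mol, which counts as about the same, both in electronic energy in the gas phase.

Next come the two levels whose names lack the dispersion term. One of them has a barrier of 23.2 kcal/mol in electronic energy above the separated molecules at B3LYP/def2-SVP//B3LYP-D3(BJ)/def2-SVP in the gas phase. Here set against B3LYP-D3(BJ)/def2-SVP, B3LYP/def2-SVP//B3LYP-D3(BJ)/def2-SVP raises the barrier, counted from the separated molecules, by 9.1 kcal/mol, both in electronic energy in the gas phase. The other has a barrier of 22.3 kcal/mol in electronic energy above the separated molecules at B3LYP/6-31G(d)//B3LYP-D3(BJ)/def2-SVP in the gas phase, and set against B3LYP-D3(BJ)/def2-SVP, B3LYP/6-31G(d)//B3LYP-D3(BJ)/def2-SVP raises the barrier, counted from the separated molecules, by 8.2 kcal/mol, both in electronic energy in the gas phase.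

Two levels remain, both carrying a different name before the slash. With the first of them, set against B3LYP-D3(BJ)/def2-SVP, M06-2X/6-311+G(d,p)//B3LYP-D3(BJ)/def2-SVP raises the barrier, counted from the separated molecules, by 3.6 kcal/mol, both in electronic energy in the gas phase. With the second, set against B3LYP-D3(BJ)/def2-SVP, M06-2X/def2-TZVP//B3LYP-D3(BJ)/def2-SVP raises the barrier, counted from the separated molecules, by 5.7 kcal/mol, both in electronic energy in the gas phase.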